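`CC(C)(C)[N+:1](=[CH2:9])[O-:4].CS[C:6]#[CH:7]`

Both reactions start from the same molecule, `[CH2:9]=[N+:1]([O-:4])C(C)(C)C`, and in both its carbon end C9 and its oxygen end O4 add across the triple bond of a terminal alkyne. C9-C6 forms, O4-C7 forms, and C9-N1 drops to a single bond. The product in each case holds a ring of five atoms: N1, C9, C6, C7 and O4, with a double bond between C6 and C7. C7 carries its hydrogen in both reactions, and the tert-butyl group stays on N1.

One thing differs. The alkyne is `[CH:7]#[C:6]SC` in the methylthio member and `[CH:7]#[C:6]C` in the methyl member, and the varied group stands on C6. The change sits on a reacting atom itself: C6 gains the new bond to C9. What does this exchange do to the barrier? Does it touch C9-C6, the new bond at the substituted carbon, alone, or O4-C7 as well? How evenly do the two new bonds grow, and where does the step end?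

What follows is electronic energy at ωB97M-V/def2-TZVP on geometries from B3LYP-D3(BJ)/def2-SVP in the gas phase wherever nothing else is named, with each barrier counted from the separated molecules. From the methyl member to the methylthio member the barrier in electronic energy above the separated molecules at ωB97M-V/def2-TZVP//B3LYP-D3(BJ)/def2-SVP in the gas phase goes down by 6.0 kcal/mol, from 16.2 kcal/mol to 10.2 kcal/mol.

Now the two transition states. In each, the reacting atoms N1, C9, C6, C7 and O4 form a ring of five atoms. The bond to ask about is C9-C6, at the carbon that carries the varied group, and then O4-C7, at the carbon that carries hydrogen. The bond orders are of Wiberg's kind, in the IAO basis, at B3LYP-D3(BJ)/def2-SVP. How far has each of these bonds come in the two members? The two members are about the same in the mean share of their change in bond order that the two forming bonds have made, the share of its change in bond order that C9-C6 has made and the share of its change in bond order that O4-C7 has made, all at the transition state.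

Within the methylthio member, does one of the two new bonds stand ahead of the other? At the transition state of the methylthio member, O4-C7 and C9-C6 are about equally far along. And how evenly do the bond changes run in each member? The synchronicity at the transition state of the methylthio member, 0.98, is larger than that at the transition state of the methyl member, 0.91. Where along the path do the two structures stand? The transition state is early in both members.

The step ends in `CS[C:6]1=[CH:7][O:4][N:1](C(C)(C)C)[CH2:9]1` for the methylthio member and in `C[C:6]1=[CH:7][O:4][N:1](C(C)(C)C)[CH2:9]1` for the methyl member, with the varied group still on C6 of the new ring. How do the two ends compare in energy? The reaction energy in electronic energy between the separate, relaxed molecules of the two sides at ωB97M-V/def2-TZVP//B3LYP-D3(BJ)/def2-SVP in the gas phase for the methyl member, -47.1 kcal/mol, is higher than that for the methylthio member, -49.8 kcal/mol.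

A second pair of barriers remains for the reader to set beside the first. The barrier in electronic energy above the separated molecules at B3LYP-D3(BJ)/def2-SVP in the gas phase for the methyl member, 11.3 kcal/mol, is higher than that for the methylthio member, 5.4 kcal/mol.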